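Look at what sits on and beside the reacting atoms in this step: `CS(=O)(=O)N1C[C@H](CCl)c2cc([CH:4]=[O:1])c(O)cc21.CC1=C(C)N(C)[C:8]N1C.CO>>Cc1c(C)[n+](C)[c:8]([C@@H:4](c2cc3c(cc2O)N(S(C)(=O)=O)C[C@@H]3CCl)[O-:1])n1C.CO`. C4 is the formyl carbon of the substrate, double-bonded to O1 and attached to a benzene ring, and the ring carbon next to that attachment carries a hydroxyl group. The benzene ring is fused to a five-membered ring, whose nitrogen carries a methylsulfonyl group and which also bears a chloromethyl group. C8 is the carbene carbon of the tetramethylimidazolylidene, set between two nitrogens that each carry a methyl group, and the other ring carbons carry methyl groups as well. The methanol is drawn unchanged on both sides.

What has to change? C4-C8 forms, and C4-O1 becomes a single bond. In the product, C8 belongs to an imidazolium ring with a positive charge drawn on nitrogen, and O1 carries a negative charge. As drawn, the step is an addition of an N-heterocyclic carbene to an aldehyde, with methanol beside the oxygen.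

What would you expect from the structures alone? The forecaster saw the structures, the changing bonds, the method and what was asked, but no number. The forecaster reasoned that the four electron-donating substituents would make the carbene very nucleophilic and the addition easy. The forecaster thought the hydroxyl group and the ring nitrogen would make C4 somewhat less electrophilic. The main penalty in the gas phase should be charge separation. The forecaster argued that the hydroxyl group and the methanol would act as a built-in acid catalyst at O1. It reasoned that this should hold the barrier down. The forecaster reasoned that charge separation would push the transition state later than a reactive carbene alone would suggest, with C4-C8 beyond a normal single bond.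

So what does the saddle point look like? The optimised structure has C4-C8 measuring 2.16 Å at the saddle; for comparison, the computation finds C4-C8 measuring 1.52 Å in the path's last minimum. The blind forecast of 2.05 Å for C4-C8 in the transition state came out 0.11 Å too short.

Wiberg bond orders were computed with GFN2-xTB. The computation returns C4-C8 with a bond order of 0.32 at the transition state, beside C4-O1 with a bond order of 1.59.

What is the barrier? Barriers count from the reactant-side minimum, as gas-phase electronic energy; at the reactant end the molecules form a single complex. Behind both geometries and energies stands OrbMol v2, a neural network potential. The potential was fitted to ωB97M-V with def2-TZVPD. Every electronic energy carries a correction from a small network taught on similar steps at the potential's target DFT level. This step faces an 18.2 kcal/mol barrier. The blind forecast of 7.0 kcal/mol for the barrier proved 11.2 kcal/mol too low. The start is one located arrangement of the partners, in one conformer, which need not be the lowest.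

And where does the step end? It closes with a 1.5 kcal/mol reaction energy from one end of the path to the other, where the products lie together as one complex. Not drawn is a hydrogen bond at all three points, from a hydroxyl hydrogen of the methanol to O1.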